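In `C[C:8]1=[C:4](C#N)[C@@H:3]2[CH:7]=[CH:10][C@@:9]1(C#N)[CH2:11][CH2:6]2>>C[c:8]1[c:9](C#N)[cH:10][cH:7][cH:3][c:4]1C#N.[CH2:6]=[CH2:11]`, a cyano group sits on C9 and a single hydrogen on C3, and each of these carbons also holds a methylene group, C11 on C9 and C6 on C3. Next to C9 stands C8 with a methyl group; next to C3 stands C4 with the second cyano group. The step drawn here, read from left to right, is a retro-Diels-Alder loss of an alkene from a bicyclooctadiene to an arene. The reactant `C[C:8]1=[C:4](C#N)[C@@H:3]2[CH:7]=[CH:10][C@@:9]1(C#N)[CH2:11][CH2:6]2` is a bicyclic molecule with eight ring carbons. C3 and C9 are its bridgeheads, and three bridges of two carbons each run between them: C4 and C8 joined by a double bond, C7 and C10 joined by a double bond with a hydrogen on each, C6 and C11 joined by a single bond. The C9-C11 bond breaks, and the C3-C6 bond breaks. No new bond joins two atoms that were apart. The C6-C11 bond rises to a double bond, and the two methylene groups leave as ethene, `C=C`. The six carbons left behind make up the benzene ring of `C[c:8]1[c:9](C#N)[cH:10][cH:7][cH:3][c:4]1C#N`, a methyl group flanked by two cyano groups, with three ring hydrogens. In that ring, C9-C10, C9-C8, C7-C3 and C3-C4 gain double-bond character, and the drawn double bonds C10-C7 and C4-C8 become ring bonds of the arene.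

All energies are electronic energies in the gas phase; the geometries come from B3LYP-D3(BJ)/def2-SVP and stay the same at both levels; a reaction energy is the difference between the separate, relaxed molecules of the two sides. At B3LYP-D3(BJ)/def2-SVP this step's reaction energy is -0.5 kcal/mol; at B3LYP-D3(BJ)/def2-TZVP it is -6.2 kcal/mol: the reaction energy shifts by -5.7 kcal/mol. Within the class, over 174 counted steps, the median shift is -6.1 kcal/mol, with eight of ten between -6.5 kcal/mol and -5.8 kcal/mol; this step, one of those counted, lies over that span. For a further step of this class, the reaction energy at B3LYP-D3(BJ)/def2-TZVP is estimated as the one at B3LYP-D3(BJ)/def2-SVP less 6.1 kcal/mol, give or take 0.4 kcal/mol, as far as that span reaches from the median; what the margin covers is the shift's spread among the counted steps, not the error of either level. This step by the rule: -0.5 kcal/mol less 6.1 kcal/mol comes to -6.6 kcal/mol; the calculation at B3LYP-D3(BJ)/def2-TZVP has -6.2 kcal/mol, a gap of 0.4 kcal/mol, inside the margin; if the 6.1 kcal/mol is left out, the gap comes to 5.7 kcal/mol; since the margin is the span's longer side, a step beyond the end nearer the median can still lie inside it. With the geometries unchanged, a better level, ωB97M-V/def2-TZVP, gives this step a reaction energy of +4.3 kcal/mol. In electronic energy the step is therefore uphill, not downhill.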